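In `Fc1cc(F)cc([C:2]([CH:9]=[C:8]=[O:5])=[O:6])c1.C[C:4]#[CH:3]>>C[c:4]1[c:8](=[O:5])[cH:9][c:2](-c2cc(F)cc(F)c2)[o:6][cH:3]1`, C2 carries a phenyl ring with two fluorine atoms, each meta to the ring carbon joined to C2, and C4 carries a methyl group, while C3 and C9 each carry one hydrogen. The step drawn here, read from left to right, is a [4+2] cycloaddition of an alpha-oxoketene with an alkyne to a 4H-pyran-4-one. In `Fc1cc(F)cc([C:2]([CH:9]=[C:8]=[O:5])=[O:6])c1` a chain of five atoms runs from O6 through C2, C9 and C8 to O5. O6 and C2 make up the keto group, a single bond links C2 to C9, and C8 is the ketene carbon, doubly bound to both C9 and O5. The alkyne `C[C:4]#[CH:3]` is propyne: C3 is its terminal carbon, C4 its internal carbon, and a triple bond joins them. O6, C2, C9 and C8 make up the four-atom component of the cycloaddition, and C3 and C4 the two-atom component. Two bonds form: O6-C3 joins the keto oxygen to the terminal alkyne carbon, and C8-C4 joins the ketene carbon to the methyl-bearing alkyne carbon. In the same step, C2-C9 rises to a double bond, O6-C2 and C9-C8 each drop to a single bond, and C3-C4 drops from a triple to a double bond. Every atom of both molecules stays in `C[c:4]1[cH:3][o:6][c:2](-c2cc(F)cc(F)c2)[cH:9][c:8]1=[O:5]`. New in this product is a six-membered ring of O6, C2, C9, C8, C4 and C3, with O6 as its one ring oxygen. O6 now links C2 and C3, C8 bears O5 as the ring carbonyl group, and the methyl group on C4 stands next to that carbonyl carbon. Barriers from the separated molecules, in electronic energy, in the gas phase, on geometries optimised at B3LYP-D3(BJ)/def2-SVP. At B3LYP-D3(BJ)/def2-SVP this step's barrier is 16.1 kcal/mol, at ωB97M-V/def2-TZVP 24.3 kcal/mol: a move by +8.2 kcal/mol. That move has a median of +7.4 kcal/mol in its class (127 steps computed alike) and runs from +6.1 kcal/mol to +8.2 kcal/mol in eight of ten: this step lies at the upper edge of that span. What to allow for on a next step of this class computed alike: 1.3 kcal/mol around the barrier at B3LYP-D3(BJ)/def2-SVP with the class's median added, as in eight of ten or more of these steps. For this step too the sum came within the allowance: 23.5 kcal/mol, 0.8 kcal/mol from its barrier at ωB97M-V/def2-TZVP; taken as it is, the barrier at B3LYP-D3(BJ)/def2-SVP misses that at ωB97M-V/def2-TZVP by 8.2 kcal/mol; this step is itself among the 127 steps counted.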